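In `COC(=O)[C:6]#[N+:1][N-:9]C`, C6 carries a methyl ester group and is joined by a triple bond to N1, which bears the formal positive charge; N9, next to N1, bears the formal negative charge and a methyl group. In `CCN(C)[C:3]#[N:8]`, C3 of the cyano group carries an amino nitrogen with an ethyl and a methyl group, and N8 is the free end of the triple bond. The two molecules combine as `COC(=O)[C:6]#[N+:1][N-:9]C.CCN(C)[C:3]#[N:8]>>CCN(C)[c:3]1[n:9](C)[n:1][c:6](C(=O)OC)[n:8]1`. As drawn, from left to right, this step is a 1,3-dipolar cycloaddition of a nitrile imine to a cyano group. Two bonds form, C6-N8 and N9-C3. The product `CCN(C)[c:3]1[n:8][c:6](C(=O)OC)[n:1][n:9]1C` holds a five-membered ring of two carbon and three nitrogen atoms, with the ester group on C6 and the amino group on C3. C6-N1 and N8-C3, triple bonds in the reactants, are ring bonds in the product. At the saddle point the reacting atoms form a ring of five atoms; that structure and the minima on both sides were optimised at B3LYP-D3(BJ)/def2-SVP. How high is the barrier, what is the reaction energy, and how far do both numbers differ from level to level? The setting, unless another is named: electronic energy, B3LYP-D3(BJ)/def2-SVP, the gas phase, with a barrier measured from the separated molecules. The calculation finds a barrier of 2.7 kcal/mol above the separated molecules, in electronic energy at B3LYP-D3(BJ)/def2-SVP in the gas phase. For the two sides of the reaction it yields a reaction energy that comes to -84.4 kcal/mol between the separate, relaxed molecules of the two sides, in electronic energy at B3LYP-D3(BJ)/def2-SVP in the gas phase. Every other level here is a single point on those optimised structures. A change of basis set comes next, and the step then has a barrier of 6.9 kcal/mol above the separated molecules, in electronic energy at B3LYP-D3(BJ)/def2-TZVP//B3LYP-D3(BJ)/def2-SVP in the gas phase. The same single points yield a reaction energy that comes to -75.2 kcal/mol between the separate, relaxed molecules of the two sides, in electronic energy at B3LYP-D3(BJ)/def2-TZVP//B3LYP-D3(BJ)/def2-SVP in the gas phase. With B3LYP-D3(BJ)/def2-SVP as the reference, B3LYP-D3(BJ)/def2-TZVP//B3LYP-D3(BJ)/def2-SVP gives a barrier, counted from the separated molecules, that is 4.2 kcal/mol higher, in electronic energy in the gas phase. A change of functional on that basis set gives a barrier of 9.5 kcal/mol above the separated molecules, in electronic energy at M06-2X/def2-TZVP//B3LYP-D3(BJ)/def2-SVP in the gas phase. For the two sides, the computed value is a reaction energy that comes to -84.9 kcal/mol between the separate, relaxed molecules of the two sides, in electronic energy at M06-2X/def2-TZVP//B3LYP-D3(BJ)/def2-SVP in the gas phase. With B3LYP-D3(BJ)/def2-SVP as the reference, M06-2X/def2-TZVP//B3LYP-D3(BJ)/def2-SVP gives a barrier, counted from the separated molecules, that is 6.8 kcal/mol higher, in electronic energy in the gas phase. The remaining level has a basis set of its own, and with it the step has a barrier of 8.4 kcal/mol above the separated molecules, in electronic energy at B3LYP/6-31G(d)//B3LYP-D3(BJ)/def2-SVP in the gas phase. Its single points on the minima yield a reaction energy that comes to -76.4 kcal/mol between the separate, relaxed molecules of the two sides, in electronic energy at B3LYP/6-31G(d)//B3LYP-D3(BJ)/def2-SVP in the gas phase. With B3LYP-D3(BJ)/def2-SVP as the reference, B3LYP/6-31G(d)//B3LYP-D3(BJ)/def2-SVP gives a barrier, counted from the separated molecules, that is 5.7 kcal/mol higher, in electronic energy in the gas phase.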